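`CC[C@:4]1(C(=O)N(C)C)[CH2:8][C:5](=O)[O:3]1`

C4 is a ring carbon that carries an ethyl group and a dimethylamide group, and it is bonded to O3 and C8. C8 is a methylene bonded to C5, the carbonyl carbon, and C5 is bonded to O3. The ring of the reactant has four atoms.

The step as drawn: `CC[C@:4]1(C(=O)N(C)C)[CH2:8][C:5](=O)[O:3]1>>CC[C:4](C(=O)N(C)C)=[CH2:8].O=[C:5]=[O:3]`.

The C8-C5 and C4-O3 bonds break. C8-C4 rises to a double bond, and O3-C5 rises to a double bond.

As drawn, from left to right, this step is a loss of carbon dioxide from a beta-lactone ([2+2] cycloreversion to an alkene).

The forecaster reasoned that the C4-O3 bond should stretch first. It expected C4 to take on some positive character and O3 some negative character. It also expected the ethyl group to help with that positive character and the amide carbonyl to work against it. The forecaster reasoned that the two bonds would have to break with no nucleophile or acid to assist. For the whole step, the forecaster expected a clear release of energy. It reasoned that the second carbon-oxygen double bond of carbon dioxide and the conjugation of the new carbon-carbon double bond with the amide carbonyl should outweigh the cost of giving up two single bonds for a pi bond.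

Bookkeeping for these notes: energies are given in electronic energy at ωB97M-V/def2-TZVP//B3LYP-D3(BJ)/def2-SVP in the gas phase, unless something else is named, and a barrier is counted from the reactant at its lowest located minimum.

The saddle point comes out with a barrier of 41.4 kcal/mol in electronic energy above the reactant at its lowest located minimum at ωB97M-V/def2-TZVP//B3LYP-D3(BJ)/def2-SVP in the gas phase.

The blind forecast of 38.0 kcal/mol for the barrier in electronic energy above the reactant at its lowest located minimum at ωB97M-V/def2-TZVP//B3LYP-D3(BJ)/def2-SVP in the gas phase lies 3.4 kcal/mol under the calculated value.

Now the same saddle point in other kinds of energy. The first rung of the ladder gives a barrier of 39.0 kcal/mol in electronic energy with zero-point energy above the reactant at its lowest located minimum at ωB97M-V/def2-TZVP//B3LYP-D3(BJ)/def2-SVP in the gas phase.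

The enthalpy of activation is the heat content of the saddle point minus that of the reactant at constant pressure, with vibrational, rotational and translational energy included. For this step the calculation has a barrier of 39.3 kcal/mol in enthalpy above the reactant at its lowest located minimum at ωB97M-V/def2-TZVP//B3LYP-D3(BJ)/def2-SVP in the gas phase.

The next rung brings a barrier of 38.6 kcal/mol in free energy (harmonic, 1 atm) above the reactant at its lowest located minimum at ωB97M-V/def2-TZVP//B3LYP-D3(BJ)/def2-SVP in the gas phase. Treating the low modes separately gives a barrier of 38.8 kcal/mol in free energy (low modes after Grimme, 1 atm) above the reactant at its lowest located minimum at ωB97M-V/def2-TZVP//B3LYP-D3(BJ)/def2-SVP in the gas phase. A switch of standard state gives a barrier of 38.6 kcal/mol in free energy (harmonic, 1 M) above the reactant at its lowest located minimum at ωB97M-V/def2-TZVP//B3LYP-D3(BJ)/def2-SVP in the gas phase. With both changes in place, the step has a barrier of 38.8 kcal/mol in free energy (low modes after Grimme, 1 M) above the reactant at its lowest located minimum at ωB97M-V/def2-TZVP//B3LYP-D3(BJ)/def2-SVP in the gas phase.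

Next, the same geometries at other levels. Side by side, the barrier in electronic energy above the reactant at its lowest located minimum in the gas phase, always with the saddle point and the minima on both sides as optimised at B3LYP-D3(BJ)/def2-SVP, comes to 34.5 kcal/mol at B3LYP-D3(BJ)/def2-SVP, 38.5 kcal/mol at ωB97X-D/6-311+G(d,p), 39.2 kcal/mol at ωB97X-D/def2-TZVP and 41.4 kcal/mol at ωB97M-V/def2-TZVP. Going from B3LYP-D3(BJ)/def2-SVP to ωB97X-D/6-311+G(d,p)//B3LYP-D3(BJ)/def2-SVP, in electronic energy in the gas phase, raises the barrier, counted from the reactant at its lowest located minimum, by 3.9 kcal/mol. Then, going from B3LYP-D3(BJ)/def2-SVP to ωB97X-D/def2-TZVP//B3LYP-D3(BJ)/def2-SVP, in electronic energy in the gas phase, raises the barrier, counted from the reactant at its lowest located minimum, by 4.7 kcal/mol.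

Continuum solvent comes last. Going from the gas phase to a conductor-like polarizable continuum model of acetonitrile at B3LYP-D3(BJ)/def2-SVP, in electronic energy, lowers the barrier, counted from the reactant at its lowest located minimum, by 3.7 kcal/mol. With the other model, going from the gas phase to the SMD (solvation model based on density) continuum model of acetonitrile at B3LYP-D3(BJ)/def2-SVP, in electronic energy, lowers the barrier, counted from the reactant at its lowest located minimum, by 3.6 kcal/mol. For the second solvent, going from the gas phase to a conductor-like polarizable continuum model of toluene at B3LYP-D3(BJ)/def2-SVP, in electronic energy, lowers the barrier, counted from the reactant at its lowest located minimum, by 2.0 kcal/mol. With its other model, going from the gas phase to the SMD (solvation model based on density) continuum model of toluene at B3LYP-D3(BJ)/def2-SVP, in electronic energy, lowers the barrier, counted from the reactant at its lowest located minimum, by 1.8 kcal/mol.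

That leaves where the step leads. The path has a reaction energy in electronic energy between the minima at the two ends of the path at ωB97M-V/def2-TZVP//B3LYP-D3(BJ)/def2-SVP in the gas phase that comes to -10.1 kcal/mol. It also has a reaction energy in electronic energy between the minima at the two ends of the path at B3LYP-D3(BJ)/def2-SVP in the gas phase that comes to -12.3 kcal/mol. The calculation adds a reaction energy in electronic energy between the separate, relaxed molecules of the two sides at ωB97M-V/def2-TZVP//B3LYP-D3(BJ)/def2-SVP in the gas phase that comes to -6.5 kcal/mol.

The blind forecast of -20.0 kcal/mol for the reaction energy in electronic energy between the separate, relaxed molecules of the two sides at ωB97M-V/def2-TZVP//B3LYP-D3(BJ)/def2-SVP in the gas phase lies 13.5 kcal/mol under the calculated value.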